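`CC(C)[C:5]#[N+:7][O-:6].CCC[C:3]#[N:2]`

Both reactions use the same nitrile, `CCC[C:3]#[N:2]`, and the same set of reacting atoms: N2 and C3 of the nitrile, and C5, N7 and O6 of a nitrile oxide. The isopropyl member is drawn as `CC(C)[C:5]#[N+:7][O-:6].CCC[C:3]#[N:2]>>CCC[c:3]1[o:6][n:7][c:5](C(C)C)[n:2]1`, and the hydrogen member as `[CH:5]#[N+:7][O-:6].CCC[C:3]#[N:2]>>CCC[c:3]1[o:6][n:7][cH:5][n:2]1`. In each, C5-N2 and O6-C3 are the new bonds. C5-N7 and N2-C3 are drawn as triple bonds in the reactants and stand in the ring of the product. N7 carries a formal positive charge and O6 a formal negative charge in the nitrile oxide, and the drawn product has no formal charges. Each product holds a ring of five atoms, in which O6 is bonded to both N7 and C3.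

The one change sits on C5, where the isopropyl member has an isopropyl group and the hydrogen member has a hydrogen atom. C5 gains a bond in the reaction, and the varied group stands directly on this reacting atom. What does that change do to the barrier, and what does it do at the transition state? The energies come in here: what follows is electronic energy at ωB97M-V/def2-TZVP on geometries from B3LYP-D3(BJ)/def2-SVP in the gas phase, with each barrier counted from the separated molecules, wherever nothing else is named. In the calculation, going from the hydrogen member to the isopropyl member lowers the barrier in electronic energy above the separated molecules at ωB97M-V/def2-TZVP//B3LYP-D3(BJ)/def2-SVP in the gas phase by 3.5 kcal/mol, from 16.1 kcal/mol to 12.6 kcal/mol.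

The transition states come next, and for them charges are IAO charges and bond orders are Wiberg bond orders in the IAO basis, at B3LYP-D3(BJ)/def2-SVP. At the transition state of each member, the reacting atoms form a ring of five atoms. As for its position on the path, the transition state is early in both members. The varied group stands on one end of the new C5-N2 bond, and the question at this bond is what charge its two atoms carry. At the atom that bears the group, the charge on C5 at the transition state of the hydrogen member, -0.06 e, is more negative than that at the transition state of the isopropyl member, 0.12 e. At the other end of the same bond, the charge on N2 at the transition state of the hydrogen member, -0.25 e, is more positive than that at the transition state of the isopropyl member, -0.29 e.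

How far have the two new bonds come, and what charges do O6 and C3 carry? On these points, the two members are about the same in the mean share of their change in bond order that the two forming bonds have made, the charge on O6 and the charge on C3, all at the transition state. How evenly do the bonds change in each member? The computed structures give this answer: the synchronicity at the transition state of the hydrogen member, 0.75, is smaller than that at the transition state of the isopropyl member, 0.85.

Where does each step end? Each ends at its own ring, and for these products the reaction energy in electronic energy between the separate, relaxed molecules of the two sides at ωB97M-V/def2-TZVP//B3LYP-D3(BJ)/def2-SVP in the gas phase for the isopropyl member, -59.4 kcal/mol, is lower than that for the hydrogen member, -58.2 kcal/mol. One further pair of barriers comes from the method that supplied the geometries: the barrier in electronic energy above the separated molecules at B3LYP-D3(BJ)/def2-SVP in the gas phase for the isopropyl member, 9.6 kcal/mol, is lower than that for the hydrogen member, 13.0 kcal/mol.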